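On seeing the structures, the forecaster thought of a ring closure in which a four-carbon chain would wrap onto a double bond. The drawn reaction is `Br/[CH:9]=[CH:5]/[CH:8]=[CH2:6].O=C[C:7](Br)=[CH2:1]>>O=C[C@@:7]1(Br)[C@H:9](Br)[CH:5]=[CH:8][CH2:6][CH2:1]1`. To fix the names: partner A is `[CH2:6]=[CH:8]/[CH:5]=[CH:9]/Br`, which bears C5, C6, C8 and C9, and partner B is `[CH2:1]=[C:7](Br)C=O`, which bears C1 and C7. As drawn, C6-C1 forms and C9-C7 forms, and the product holds a six-membered ring. C9 bears a bromine, C7 bears a bromine and the aldehyde group, while C6 and C1 are plain methylene ends.

Which of the new bonds would be built up more at the saddle point? The forecaster reasoned that the aldehyde group would pull electron density out of the double bond of its molecule. It reasoned that C1 would thereby be the carbon poorest in electrons and the natural point of attack for the chain. The bromine on C7 was thought to add some inductive pull of its own. Electron flow was therefore expected to go into the bond between the two methylene ends. The bond between the two substituted carbons was expected to trail, because both of its atoms carry substituents that would have to make room. One bond should accordingly be short at the saddle point and the other should still be long.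

How high would the climb be? The forecaster argued that the two withdrawing groups on the double bond would help the reaction. It thought that the bromine on the chain and the substituents around C9 and C7 would take part of that help away again.

Where on the path would the saddle point stand? The forecaster reasoned that the second bond would hardly exist there and that the ring would be only partly closed, so that the saddle point should come early.

Now to the optimised saddle point, in which the reacting atoms make up a ring of six atoms, in the exo arrangement, with the aldehyde group s-cis to the reacting double bond beside it. The bond between the methylene ends comes up at once: the geometry has C6-C1 at 1.99 Å at the transition state. On this distance, the forecast of 2.12 Å for C6-C1 came out 0.13 Å too long, which counts as a hit.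

What of the bond between the two substituted carbons? In the same structure one finds C9-C7 at 2.77 Å. The forecast of 2.58 Å for C9-C7 came out 0.19 Å too short.

Does the motion across the saddle point involve both bonds alike? The structure carries a single imaginary frequency of 484i cm-1, and of the stretching of the two forming bonds in the imaginary mode, C6-C1 makes up 91%.

How much does it cost to get there? A word on conventions belongs here: barriers are counted from the separated molecules; unless something else is named they are given in electronic energy, in the gas phase, at ωB97M-V/def2-TZVP//B3LYP-D3(BJ)/def2-SVP. At the level of the geometry itself, the 15.3 kcal/mol of electronic energy to distort partner A, the 10.5 kcal/mol of electronic energy to distort partner B and the electronic interaction energy of -18.1 kcal/mol between them add up to the barrier of 7.7 kcal/mol in electronic energy above the separated molecules at B3LYP-D3(BJ)/def2-SVP in the gas phase. With the energy refined on that geometry, the calculation arrives at a barrier of 16.1 kcal/mol in electronic energy above the separated molecules at ωB97M-V/def2-TZVP//B3LYP-D3(BJ)/def2-SVP in the gas phase. For the height of the climb, the blind forecast of 17.5 kcal/mol for the barrier in electronic energy above the separated molecules at ωB97M-V/def2-TZVP//B3LYP-D3(BJ)/def2-SVP in the gas phase came out 1.4 kcal/mol too high, which counts as a hit.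

What lies on the other side? The ring product is reached with a -47.7 kcal/mol reaction energy in electronic energy between the separate, relaxed molecules of the two sides at ωB97M-V/def2-TZVP//B3LYP-D3(BJ)/def2-SVP in the gas phase.

How far have the bonds come at the saddle point? Here another convention is needed: charges are IAO charges and bond orders are Wiberg bond orders in the IAO basis, at B3LYP-D3(BJ)/def2-SVP. For the methylene pair, C6-C1 stands at 49% of its change in bond order at the transition state. For the substituted pair, C9-C7 stands at 16% of its change in bond order. Over both, on average the two forming bonds stand at 32% of their change in bond order. As to the place of the saddle point on the path, the blind forecast that the transition state would be early holds: the transition state is early.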